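Read as drawn, the reaction `CC(C)[C:5]([CH:8]=[CH2:4])=[N+:7]=[N-:9]>>CC(C)[C:5]1=[CH:8][CH2:4][N:9]=[N:7]1` centres on C5, the diazo carbon, which has three neighbours: the methine carbon of the isopropyl group, C8 of the vinyl group, and N7 of the diazo unit. C8 carries one hydrogen and no other group. C4 is the methylene end of the vinyl group, with two hydrogens and no substituent. N9 is the terminal nitrogen and bears no substituent at all. The isopropyl group thus stands on the middle atom of the chain C4, C8, C5, N7, N9, and the two ends of that chain carry no carbon group.

As drawn, from left to right, this step is a 1,5-electrocyclisation of a vinyldiazo compound to a 3H-pyrazole.

In the reactant `[CH2:4]=[CH:8][C:5](=[N+:7]=[N-:9])C(C)C` these five atoms form an open chain, with C4 and N9 at its two ends. One bond forms, C4-N9, and it joins those two ends. The product `CC(C)[C:5]1=[CH:8][CH2:4][N:9]=[N:7]1` is a five-membered ring, made up of C5, C8, C4, N9 and N7 in that order around the ring. Among the other bonds, C4-C8 drops to a single bond, C8-C5 rises to a double bond, and C5-N7 drops to a single bond. N7-N9 is drawn as a double bond on both sides of the arrow. Every pair of atoms bonded in the reactant is still bonded in the product, and no hydrogen changes its place: C4 has two hydrogens on both sides, C8 has one. The formal charges of the reactant, positive on N7 and negative on N9, are absent from the product, whose atoms are all drawn neutral. In the ring, C4 is a methylene group between C8 and N9, and both nitrogens are free of hydrogen and of substituents. C5 is now a ring carbon, double-bonded to C8 and single-bonded to N7. The isopropyl group stands outside the ring on C5, and its bonds are untouched by the step.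

A bond's progress is the share made of its change in Wiberg bond order from end to end of the path; the energies, electronic, in the gas phase, at B3LYP-D3(BJ)/def2-SVP, count from the minimum at the reactant end of the path. This step's barrier is 24.0 kcal/mol and its reaction energy -9.3 kcal/mol. The saddle point in numbers: C4-N9 2.22 Å (bond order 0.45). 38%: so far the forming bond has come at the saddle point; over 58 steps of the class, computed alike, the median is 41%, and the middle eight tenths run from 38% to 43%: this step lies at the lower edge of that span. Up to a reaction energy of -2.4 kcal/mol, their median, these steps make up the half with the lower reaction energies, with saddle points at a median of 40%; the other half at 42%: in this class the bonds have come less far at the saddle points of the steps with the lower reaction energies; this step is of the half with the lower reaction energies. Beside two other classes computed alike, from the most downhill on, each with its median reaction energy and the median of how far the bonds have come at its saddle points: a 1,3-dipolar cycloaddition of a nitrile oxide to an alkyne, 118 steps: -76.2 kcal/mol, 18%; a [3,3]-sigmatropic rearrangement of an allylic cyanate or thiocyanate to an isocyanate or isothiocyanate, 162 steps: -29.8 kcal/mol, 38%; this step's class, 58 steps: -2.4 kcal/mol, 41%. With the geometries unchanged, a better level, ωB97M-V/def2-TZVP, gives this step a reaction energy of -16.9 kcal/mol. At ωB97M-V/def2-TZVP the median reaction energy for this step's class would be about -9 kcal/mol in place of -2.4 kcal/mol.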